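`[CH2:4]=[CH:8][CH:6]=[CH2:3].CS(=O)(=O)[C:9](C)=[CH2:2]`

Drawn structures to begin with. Both reactions start from the same diene, `[CH2:4]=[CH:8][CH:6]=[CH2:3]`, with C3 and C4 as its end carbons and C6 and C8 in the middle. The other molecule has a bare methylene end, C2, and a substituted end, C9. C9 carries a methyl group plus the group that varies: methylsulfonyl in `[CH2:2]=[C:9](C)S(C)(=O)=O`, formyl in `[CH2:2]=[C:9](C)C=O`. That group sits directly on an atom that gains a bond. Two bonds form, C4-C2 and C3-C9, so a ring of six closes. In that ring C8-C6 rises to a double bond, while C4-C8, C6-C3 and C2-C9 each drop to a single bond. The products are `C[C@]1(S(C)(=O)=O)CC=CCC1` and `C[C@@]1(C=O)CC=CCC1`.

The forecaster reasoned that the formyl group would pull on the double bond through direct conjugation with it. It thought the formyl group would sit easily beside the methyl on C9. The forecaster argued that the methylsulfonyl group would withdraw mainly through the sigma framework and would leave the double bond less activated. It expected that group to stand in the way where C3 must arrive at C9. The forecaster concluded that the formyl member would have the lower barrier, and it guessed a definite size for the gap.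

Unless something else is named, an energy here is an electronic energy at ωB97M-V/def2-TZVP on geometries from B3LYP-D3(BJ)/def2-SVP in the gas phase, and a barrier is counted from the separated molecules. On the order of the two barriers, the blind forecast that the formyl member would have the lower barrier does not hold: the barrier in electronic energy above the separated molecules at ωB97M-V/def2-TZVP//B3LYP-D3(BJ)/def2-SVP in the gas phase for the methylsulfonyl member, 17.6 kcal/mol, is lower than that for the formyl member, 20.2 kcal/mol. The blind forecast of 3.0 kcal/mol for the gap by which the formyl member would lie below the other, both barriers taken in electronic energy above the separated molecules at ωB97M-V/def2-TZVP//B3LYP-D3(BJ)/def2-SVP in the gas phase, came out 5.6 kcal/mol too large. With formyl swapped for methylsulfonyl on C9, the barrier in electronic energy above the separated molecules at ωB97M-V/def2-TZVP//B3LYP-D3(BJ)/def2-SVP in the gas phase of the methylsulfonyl member lies 2.6 kcal/mol below that of the formyl member.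

Now the two transition states, one bond at a time. By bond order is meant the Wiberg bond order in the IAO basis, by charge the IAO charge, at B3LYP-D3(BJ)/def2-SVP. The group stands on C9. The bond to look at now is C3-C9. C3-C9 at the transition state of the formyl member, 2.62 Å, is longer than that bond at the transition state of the methylsulfonyl member, 2.41 Å. The other new bond joins the methylene end C2 to C4. C4-C2 at the transition state of the formyl member, 2.05 Å, is shorter than that bond at the transition state of the methylsulfonyl member, 2.17 Å. Inside each member the two new bonds can be set against each other. For formyl, C3-C9 at the transition state of the formyl member, 2.62 Å, is longer than C4-C2, 2.05 Å, and at the transition state of the formyl member, C3-C9 is less advanced than C4-C2. For methylsulfonyl, C3-C9 at the transition state of the methylsulfonyl member, 2.41 Å, is longer than C4-C2, 2.17 Å. As for the position along the path, the transition state is early in both members.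

Charges next, starting on the carbon with the group. The charge on C9 at the transition state of the methylsulfonyl member, -0.23 e, is more negative than that at the transition state of the formyl member, -0.03 e. At the methylene end, the charge on C2 at the transition state of the formyl member, -0.24 e, is more positive than that at the transition state of the methylsulfonyl member, -0.27 e. On the diene ends, the two members are about the same in the charge on C4 and the charge on C3, all at the transition state.

Where the step ends, the reaction energy in electronic energy between the separate, relaxed molecules of the two sides at ωB97M-V/def2-TZVP//B3LYP-D3(BJ)/def2-SVP in the gas phase for the formyl member, -43.1 kcal/mol, is higher than that for the methylsulfonyl member, -48.9 kcal/mol. A second pair of barriers belongs in these notes. In the calculation, the barrier in electronic energy above the separated molecules at B3LYP-D3(BJ)/def2-SVP in the gas phase for the formyl member, 13.0 kcal/mol, is higher than that for the methylsulfonyl member, 9.3 kcal/mol.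

How does the barrier go with the C4-C2 distance at the transition state?

In this pair the lower barrier in electronic energy above the separated molecules at ωB97M-V/def2-TZVP//B3LYP-D3(BJ)/def2-SVP in the gas phase goes with the longer C4-C2 distance at the transition state.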